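Student: What happens to the open chain in this reaction when its ring closes, and where on the path is the top of the barrier?

Tutor: Let us take it patiently and begin at the reactant end of the path, with the structures themselves: `CO[C:9](=[O:6])[N-:1][N+:4]#[C:3]c1ncco1>>CO[c:9]1[o:6][c:3](-c2ncco2)[n:4][n:1]1`. The step drawn here, read from left to right, is a ring closure of an N-acyl nitrile imine to a 1,3,4-oxadiazole. The ring closes through the carbonyl oxygen of the alkoxycarbonyl group on nitrogen, not through that group's alkoxy oxygen.

Read the left side atom by atom, because the labels carry everything that comes. The methoxy group sits on C9, and C9 carries O6 as its carbonyl oxygen. C9 is also joined to N1, which bears the formal negative charge. N1 is joined to N4, which bears the formal positive charge, and C3-N4 is drawn as a triple bond. C3 carries a ring that stands unchanged on both sides of the arrow. So the open chain runs O6, C9, N1, N4, C3, and its two ends are O6 and C3.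

Now the right side. A new five-membered ring stands there. Its members are C3, N4, N1, C9 and O6, and the drawing carries no formal charges. The one new bond is C3-O6, and no drawn bond breaks. In the drawing, N1-C9 rises to a double bond, C3-N4 drops to a double bond and C9-O6 drops to a single bond. N1 and N4 stay joined on both sides, and C9 keeps its methoxy group.

Two conventions come next, for all the numbers that are to follow. The level here is B3LYP-D3(BJ)/def2-SVP in the gas phase and the kind of energy electronic energy, save where another is named; a barrier is measured from the minimum at the reactant end of the path. Charges are IAO charges and bond orders are Wiberg bond orders in the IAO basis.

How far is O6 from C3 near the start of the stretch in which the bonds change? 1% of the way along the stretch of the path in which the bonds change the electronic energy at B3LYP-D3(BJ)/def2-SVP in the gas phase lies 8.1 kcal/mol above the minimum at the reactant end of the path; C3-O6 measures 2.53 Å (bond order 0.09).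

Where does the transition state lie? The transition state is reached at 34% of the stretch of the path in which the bonds change.

How high does it stand? The calculation puts the climb at a 10.0 kcal/mol barrier in electronic energy above the minimum at the reactant end of the path at B3LYP-D3(BJ)/def2-SVP in the gas phase. Beside it stands a 7.0 kcal/mol barrier in electronic energy above the minimum at the reactant end of the path at ωB97M-V/def2-TZVP//B3LYP-D3(BJ)/def2-SVP in the gas phase.

How far has the bond change come at that saddle point? Judged by how far the bond change has come at the transition state, 20% (under 40% early, over 60% late), the transition state is early; the per cent of the stretch says where it lies on the way, which is another measure. The path runs in one stage.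

Now look again at C3 and O6: 49% of the way along the stretch of the path in which the bonds change the electronic energy at B3LYP-D3(BJ)/def2-SVP in the gas phase lies 9.1 kcal/mol above the minimum at the reactant end of the path; C3-O6 measures 2.04 Å (bond order 0.37).

At 49% of that stretch the path is not yet at its end: the energy there lies 32.9 kcal/mol above the minimum at the product end of the path. The step as drawn has a -23.8 kcal/mol reaction energy in electronic energy between the minima at the two ends of the path at B3LYP-D3(BJ)/def2-SVP in the gas phase. B3LYP-D3(BJ)/def2-SVP puts this step's reaction energy too high: on the same geometries ωB97M-V/def2-TZVP gives -34.7 kcal/mol.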